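What can be claimed here before a single number is in hand? Only what the drawing carries, so the drawing comes first. The reaction as labelled is `C[C@H:8]([C:2]#N)[C@@H:3](O)[C:7](=O)O>>C/[CH:8]=[CH:3]\O.N#[C:2][C:7](=O)O`. On the left, C8 carries a methyl group and the cyano group, whose carbon is C2. Its neighbour C3 carries a hydroxyl group and the carboxylic acid group, whose carbon is C7. Both C3 and C8 are drawn as stereocentres. On the right stand two molecules: the enol `C/[CH:8]=[CH:3]\O`, with a double bond between C8 and C3, and `N#[C:2][C:7](=O)O`, in which the cyano carbon C2 is joined to the acid carbon C7.

Compare the two sides atom by atom. C7-C2 forms. C3-C7 breaks, and C8-C2 breaks. C3-C8 rises to a double bond. The hydroxyl group stays on C3, the methyl group stays on C8, and the nitrogen stays on C2. One bond forms and two break, and the drawing stops there. It leaves three things open. Where on the path does the transition state lie? How high is it? Do the bonds change together or one after the other?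

Nothing can be answered before the terms are fixed. What follows is electronic energy at B3LYP-D3(BJ)/def2-SVP in the gas phase wherever nothing else is named, with each barrier counted from the minimum at the reactant end of the path. The bond orders are of Wiberg's kind, in the IAO basis.

Start with the gap between the cyano carbon and the acid carbon, and with the two bonds that have to break. At 4% of the stretch of the path in which the bonds change the electronic energy at B3LYP-D3(BJ)/def2-SVP in the gas phase is 32.3 kcal/mol above the minimum at the reactant end of the path, with C7-C2 at 2.24 Å (bond order 0.06), C3-C7 at 1.52 Å (0.92), C8-C2 at 1.70 Å (0.91).

Where, then, is the highest point of the path? The transition state lies at 49% of the stretch of the path in which the bonds change, and judged by how far the bond changes have come, the transition state is central. The reacting atoms form a ring of four atoms at the transition state, and that ring is the thing to inspect. At 49% of the stretch of the path in which the bonds change the electronic energy at B3LYP-D3(BJ)/def2-SVP in the gas phase is 92.4 kcal/mol above the minimum at the reactant end of the path, with C7-C2 at 1.76 Å (bond order 0.61), C3-C7 at 1.63 Å (0.74), C8-C2 at 2.21 Å (0.21).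

How high is this saddle point, and how much depends on the method? The step has a barrier in electronic energy above the minimum at the reactant end of the path at B3LYP-D3(BJ)/def2-SVP in the gas phase that comes to 92.4 kcal/mol, and beside it stands a barrier in electronic energy above the minimum at the reactant end of the path at ωB97M-V/def2-TZVP//B3LYP-D3(BJ)/def2-SVP in the gas phase that comes to 95.1 kcal/mol.

Next, inspect the same three distances again, this time on the product side of the saddle point. At 75% of the stretch of the path in which the bonds change the electronic energy at B3LYP-D3(BJ)/def2-SVP in the gas phase is 72.2 kcal/mol above the minimum at the reactant end of the path, with C7-C2 at 1.53 Å (bond order 0.92), C3-C7 at 1.89 Å (0.36), C8-C2 at 2.41 Å (0.04).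

At 75% of that stretch the path is not yet at its end: the energy there lies 42.7 kcal/mol above the minimum at the product end of the path. The calculation assigns the step a reaction energy in electronic energy between the minima at the two ends of the path at B3LYP-D3(BJ)/def2-SVP in the gas phase that comes to 29.5 kcal/mol.

Do the bonds change together or one after the other? Along the path C3-C7 lags behind C8-C2, and along the path C3-C7 lags behind C7-C2.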